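Look at what sits on the reacting atoms in `c1csc([C:2]#[N+:9][O-:6])c1.C[C:5](C)=[CH:4]Br>>C[C:5]1(C)[C:2](c2cccs2)=[N:9][O:6][C@@H:4]1Br`. On the left, C2 carries a thiophene ring and is triply bonded to N9, and N9 carries O6; N9 bears the positive formal charge and O6 the negative one. In the partner, C5 carries two methyl groups, and C4 carries a bromine atom and a hydrogen.

As drawn, from left to right, this step is a 1,3-dipolar cycloaddition of a nitrile oxide to an alkene.

What must change? C2-C5 forms and O6-C4 forms, so a ring of five atoms closes: C2, N9, O6, C4 and C5. C5-C4 drops to a single bond, and C2-N9 drops from a triple to a double bond. How high is the barrier to this? Before you answer, ask two more questions. From where do you count it? And does the number stay put when the level of theory changes?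

Start by fixing the ground. The setting, unless another is named: electronic energy, ωB97M-V/def2-TZVP//B3LYP-D3(BJ)/def2-SVP, the gas phase, with a barrier measured from the separated molecules. The calculation finds a barrier that comes to 17.2 kcal/mol in electronic energy above the separated molecules at ωB97M-V/def2-TZVP//B3LYP-D3(BJ)/def2-SVP in the gas phase.

Now, the two partners also form a complex at the reactant end of the path. What if you count from there? Counted that way, the same saddle point carries a barrier that comes to 24.0 kcal/mol in electronic energy above the complex of the two partners at ωB97M-V/def2-TZVP//B3LYP-D3(BJ)/def2-SVP in the gas phase. And how far apart do the two zeros lie at the level of the geometry? Counted from the complex of the two partners the barrier in electronic energy at B3LYP-D3(BJ)/def2-SVP in the gas phase is 9.0 kcal/mol higher than counted from the separated molecules. The depth of the complex is no sharp number here: in a double-zeta basis close partners borrow each other's basis functions, and that lowers both the complex and the transition state by a few kcal/mol against the separated molecules.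

Next, hold the structures still and change the method alone. What does each level make of this saddle point? In the calculation, one set of structures, the saddle point and the minima on both sides as optimised at B3LYP-D3(BJ)/def2-SVP, gives a barrier in electronic energy above the separated molecules in the gas phase of 12.9 kcal/mol at B3LYP-D3(BJ)/def2-SVP, 15.7 kcal/mol at B3LYP-D3(BJ)/def2-TZVP, 13.3 kcal/mol at PBE0-D3(BJ)/def2-SVP and 17.2 kcal/mol at ωB97M-V/def2-TZVP. Which shift belongs to which change? With the functional kept, from B3LYP-D3(BJ)/def2-SVP to B3LYP-D3(BJ)/def2-TZVP//B3LYP-D3(BJ)/def2-SVP the barrier, counted from the separated molecules, rises by 2.8 kcal/mol; both barriers are in electronic energy in the gas phase. With the basis set kept, from B3LYP-D3(BJ)/def2-SVP to PBE0-D3(BJ)/def2-SVP//B3LYP-D3(BJ)/def2-SVP the barrier, counted from the separated molecules, moves by 0.4 kcal/mol: the two values count as about the same; both barriers are in electronic energy in the gas phase.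

And where does the step lead? It ends at the ring `C[C:5]1(C)[C:2](c2cccs2)=[N:9][O:6][C@@H:4]1Br`, with bromine on C4 and both methyl groups on C5. The step has a -42.7 kcal/mol reaction energy in electronic energy between the minima at the two ends of the path at ωB97M-V/def2-TZVP//B3LYP-D3(BJ)/def2-SVP in the gas phase. The same step has a -32.7 kcal/mol reaction energy in electronic energy between the minima at the two ends of the path at B3LYP-D3(BJ)/def2-SVP in the gas phase.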